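The reacting atoms all sit in one six-membered ring, and the groups on them can be read off the drawing, `O=[S@:8]1[CH2:2][C:9](c2ccc(F)cc2)=[CH:5][CH2:4][O:6]1`. Sulfur, S8, is bonded to the ring oxygen O6, to the methylene carbon C2 and to an exocyclic oxygen. C2 links S8 to C9, which bears the fluorophenyl group and is joined by the ring's double bond to C5. C5 leads on to the second methylene carbon, C4, and C4 closes the ring at O6.

The reaction as drawn is `O=[S@:8]1[CH2:2][C:9](c2ccc(F)cc2)=[CH:5][CH2:4][O:6]1>>O=[S:8]=[O:6].Fc1ccc([C:9](=[CH2:2])[CH:5]=[CH2:4])cc1`. C2-S8 breaks and C4-O6 breaks, and the ring falls apart into `O=[S:8]=[O:6]` and the conjugated diene `[CH2:4]=[CH:5][C:9](=[CH2:2])c1ccc(F)cc1`. Within the diene, C2-C9 rises to a double bond and C5-C4 rises to a double bond, while C9-C5 drops to a single bond. O6-S8 rises to a double bond in the sulfur dioxide.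

The fork lies in the placement of the exocyclic oxygen on S8 at the transition state. The second starting structure, `O=[S@@]1CC(c2ccc(F)cc2)=CCO1`, has the opposite configuration at that sulfur, and the path drawn from it breaks the same two bonds. The two paths go by the names exo, drawn from `O=[S@]1CC(c2ccc(F)cc2)=CCO1`, and endo, drawn from `O=[S@@]1CC(c2ccc(F)cc2)=CCO1`. These starting structures are mirror images, and either enantiomer can take either path. At the transition state of each, the reacting atoms form a ring of six atoms.

From the structures alone, the forecaster reasoned that the aryl group on C9 would stabilize both saddle points equally. The forecaster pictured the exocyclic oxygen close to the growing pi system on the endo path. It reasoned that this contact would lower the endo saddle point. The forecaster thought that the exo path would gain nothing of the sort. The forecaster judged that any penalty for the endo placement would be minor. The forecaster expected that the endo path would have the lower barrier, and it guessed a size for the gap as well.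

What follows is electronic energy at ωB97M-V/def2-TZVP on geometries from B3LYP-D3(BJ)/def2-SVP in the gas phase wherever nothing else is named, with each barrier counted from the reactant at its lowest located minimum. The blind forecast that the endo path would have the lower barrier holds: the barrier in electronic energy above the reactant at its lowest located minimum at ωB97M-V/def2-TZVP//B3LYP-D3(BJ)/def2-SVP in the gas phase on the endo path, 22.9 kcal/mol, is lower than that on the exo path, 25.2 kcal/mol. On the margin, the blind forecast of 1.5 kcal/mol for the gap by which the endo path would lie below the other, both barriers taken in electronic energy above the reactant at its lowest located minimum at ωB97M-V/def2-TZVP//B3LYP-D3(BJ)/def2-SVP in the gas phase, came out 0.8 kcal/mol too small, which counts as a hit.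

In the calculation, the endo path is favoured over the exo path, of the paths computed: the barrier in electronic energy above the reactant at its lowest located minimum at ωB97M-V/def2-TZVP//B3LYP-D3(BJ)/def2-SVP in the gas phase of the endo path lies 2.3 kcal/mol below that of the exo path.

Both paths end in the same two molecules, and the next question is how the two reaction energies compare. The reaction energy in electronic energy between the separate, relaxed molecules of the two sides at ωB97M-V/def2-TZVP//B3LYP-D3(BJ)/def2-SVP in the gas phase on the exo path, 9.8 kcal/mol, and that on the endo path, 9.8 kcal/mol, are about the same.

That leaves the transition states themselves. By bond order is meant the Wiberg bond order in the IAO basis, at B3LYP-D3(BJ)/def2-SVP. How far have the two breaking bonds come at each saddle point? The two paths are about the same in the mean share of their change in bond order that the two breaking bonds have made, the share of its change in bond order that C2-S8 has made, the share of its change in bond order that C4-O6 has made and the synchronicity, all at the transition state. As for the place of the saddle point along the path, the transition state is central in both paths.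

One further pair of barriers remains, taken with the method that supplied the geometries. The barrier in electronic energy above the reactant at its lowest located minimum at B3LYP-D3(BJ)/def2-SVP in the gas phase on the endo path, 18.8 kcal/mol, is lower than that on the exo path, 20.8 kcal/mol.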